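Which bonds have to be made and broken in `N#[C:3][CH2:5][C:2](O)(O)[NH2:8]>>O[C:2](O)=[CH2:5].N#[C:3][NH2:8]`, and how far does the barrier of this step depend on the kind of calculation?

The bond N8-C3 has to be made, and the bonds C5-C3 and C2-N8 have to be broken. In this step, as in every member of its class, a carbon-nitrogen bond forms, a carbon-carbon bond breaks, a carbon-nitrogen bond breaks and a carbon-carbon single bond becomes a double bond; the members are steps that start from one molecule, all from two public data sets and recomputed here. The sorting looks at the changing bonds and at which of them share an atom, at nothing beyond in the molecule; the members hold up to 10 non-hydrogen atoms.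

Now the reactant, `N#[C:3][CH2:5][C:2]([NH2:8])(O)O`, one open chain. Its carbon C2 has four neighbours: two hydroxyl groups, the amino nitrogen N8 and the methylene carbon C5. C5 bears two hydrogens and the cyano carbon C3, which ends the chain in a triple bond to an unlabelled nitrogen. The labelled atoms run N8, C2, C5, C3 along the molecule, and the new bond joins the two ends of that run. At the saddle point these reacting atoms form a ring of four atoms.

The one molecule gives two. `[CH2:5]=[C:2](O)O` is an alkene: C2-C5 rises to a double bond, with the two hydroxyl groups on C2 and two hydrogens on the methylene end C5. `N#[C:3][NH2:8]` is cyanamide: C3 now bears N8, as an amino group, beside its triple bond to nitrogen.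

Geometries from B3LYP-D3(BJ)/def2-SVP; on them electronic energies in the gas phase, barriers from the minimum at the reactant end of the path. Between B3LYP-D3(BJ)/def2-SVP and ωB97M-V/def2-TZVP this step's barrier moves by +5.5 kcal/mol: from 70.4 kcal/mol to 75.9 kcal/mol. That move has a median of +3.8 kcal/mol in its class (419 steps computed alike) and runs from +0.7 kcal/mol to +7.7 kcal/mol in eight of ten: this step lies inside that span. The class moves by +3.8 kcal/mol in the median, by less than its allowance; on a single step the median may help or not; the barrier at ωB97M-V/def2-TZVP of a next step computed alike is estimated by its barrier at B3LYP-D3(BJ)/def2-SVP with the class's median added, give or take 3.9 kcal/mol: in the class itself that held for eight of ten or more of the steps. Two distances for this step: 5.5 kcal/mol between its barriers at B3LYP-D3(BJ)/def2-SVP and at ωB97M-V/def2-TZVP as they stand, 1.7 kcal/mol once the median is added (74.2 kcal/mol): the latter is within the allowance. This step belongs to the 419 steps counted.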